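`C/[N:8]=[N+:4](\C)[N-:5]C(=O)C(F)(F)F.C[C:2]([N+](=O)[O-])=[CH2:1]`

The atoms N8, N5, C1 and C2 carry the two bonds that have to be made in `C/[N:8]=[N+:4](\C)[N-:5]C(=O)C(F)(F)F.C[C:2]([N+](=O)[O-])=[CH2:1]>>C[N:8]1[N:4](C)[N:5](C(=O)C(F)(F)F)[C@:2](C)([N+](=O)[O-])[CH2:1]1`. The step drawn here, read from left to right, is a 1,3-dipolar cycloaddition of an azimine to an alkene. Two bonds form, N8-C1 and N5-C2, and no bond of the drawing breaks. The left side holds two molecules, each neutral overall. The azimine is an open chain of three nitrogens, N8, N4 and N5, with N8-N4 drawn as a double bond, a formal positive charge on the middle atom N4 and a formal negative charge on N5. N8 and N4 each bear a methyl group; N5 bears a trifluoroacetyl group, attached through its carbonyl carbon. The alkene has a methylene end, C1, joined by a double bond to C2, which bears a methyl group and a nitro group, the latter attached through its nitrogen. The labels pair the ends: N8, with its methyl group, bonds to the methylene carbon C1, and N5, with its acyl group, bonds to C2, the carbon with the nitro group. The right side holds one molecule, a saturated ring of five atoms in the sequence N8, N4, N5, C2, C1. N8-N4 drops to a single bond, and C1-C2 drops to a single bond. The formal charges on N4 and N5 are gone from the product as drawn. C2 has four different neighbours, the methyl carbon, the nitro nitrogen, N5 and C1, and the product is drawn with a defined configuration at this centre. The comparison is of electronic energies in the gas phase; both levels are run on one set of geometries, from B3LYP-D3(BJ)/def2-SVP; a reaction energy is the difference between the separate, relaxed molecules of the two sides. From B3LYP/def2-SVP to B3LYP-D3(BJ)/def2-SVP this step's reaction energy goes from -35.3 kcal/mol to -46.7 kcal/mol: a shift of -11.4 kcal/mol. Among the 232 steps counted for this class, the same change of level shifts the reaction energy by -9.4 kcal/mol in the median, by -10.9 kcal/mol to -7.8 kcal/mol in eight of ten; among those counted, this step lies under that span. Given a further step of the class, the class's rule gives that step's reaction energy at B3LYP-D3(BJ)/def2-SVP as the one at B3LYP/def2-SVP less 9.4 kcal/mol, give or take 1.6 kcal/mol, as far as that span reaches from the median; the margin tells how well the one level can stand in for the other in this class, not how accurate either is. Applied to this step, the rule turns -35.3 kcal/mol into -44.7 kcal/mol (less 9.4 kcal/mol); at B3LYP-D3(BJ)/def2-SVP the calculation gives -46.7 kcal/mol; the difference, 2.0 kcal/mol, is outside the margin.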